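`[CH3:7][OH:1].C[C:5](C)=[N:3]CC#N>>[CH2:7]=[O:1].C[CH:5](C)[NH:3]CC#N`

`[CH3:7][OH:1].C[C:5](C)=[N:3]c1c(F)c(F)c(F)c(F)c1F>>[CH2:7]=[O:1].C[CH:5](C)[NH:3]c1c(F)c(F)c(F)c(F)c1F`

Read from left to right, both reactions drawn here are of one class: each is an uncatalysed transfer of two hydrogens from an alcohol to an imine.

The cyanomethyl member and the pentafluorophenyl member share one alcohol, methanol, whose carbon C7 carries H7 and whose oxygen O1 carries H1. They also share the reacting unit of the imine: C5, bearing two methyl groups, is double-bonded to N3. The bond changes as drawn are common to both reactions. H7-C5 forms and H1-N3 forms, while H7-C7 breaks and O1-H1 breaks. H7 thus passes from C7 to C5, and H1 passes from O1 to N3. C7-O1 rises to a double bond, and C5-N3 drops to a single bond.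

The one group that is changed stands directly on N3, an atom that takes on the new bond to the former H1. In the cyanomethyl member, N3 is bonded to a methylene carbon, and this carbon carries a cyano group. In the pentafluorophenyl member, N3 is bonded to one carbon of a benzene ring, and each of the five remaining ring carbons carries a fluorine atom. In each reaction the products are formaldehyde, with C7 double-bonded to O1, and a secondary amine. In that amine, N3 carries the former H1, the changed group and C5, while C5 carries the former H7 and the two methyl groups.

The barriers are given at B3LYP-D3(BJ)/def2-SVP, in the gas phase, all of them; which barrier is the lower is said only for gaps over 1.0 kcal/mol; both kinds of energy are computed on one set of geometries, optimised at B3LYP-D3(BJ)/def2-SVP, with the harmonic frequencies from there; both members' barriers are counted from the separated molecules; the free energies are for 298.15 K, each molecule taken as an ideal gas at 1 atm; two freely moving molecules have become one body at the saddle point, which trades translation and rotation for vibration, and the free energy counts this trade where the electronic energy does not.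

The cyanomethyl member's barrier stands at 18.8 kcal/mol and the pentafluorophenyl member's at 23.5 kcal/mol in electronic energy: the two lie 4.7 kcal/mol apart, and the cyanomethyl member has the lower barrier.

The cyanomethyl member comes to a barrier of 30.6 kcal/mol in free energy, the pentafluorophenyl member to one of 34.4 kcal/mol; between the two lies a gap of 3.8 kcal/mol, the cyanomethyl member being the lower.

Going from electronic energy to free energy, the barrier of the cyanomethyl member moves by +11.8 kcal/mol, that of the pentafluorophenyl member by +10.9 kcal/mol; the gap between the two, counted as the pentafluorophenyl member's barrier less the cyanomethyl member's, changes from +4.7 kcal/mol to +3.8 kcal/mol, by 0.9 kcal/mol.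

With 169 pairs of 157 reactions of this class counted, the median size of a barrier's move is 10.4 kcal/mol, that of a gap's move 0.4 kcal/mol; 0.9 kcal/mol or less is the move of eight gaps in ten; the order that is called in electronic energy, in 97 pairs, stands in free energy in 79, is turned round in none and is too close to call in 18; this pair is one of those counted.

Where a further pair of the class comes in, the gap in free energy is estimated as the gap in electronic energy, plus or minus 0.9 kcal/mol in eight cases of ten; against a gap's 0.4 kcal/mol, a barrier's own median move is 10.4 kcal/mol: twice as much or more; how true the harmonic treatment is lies outside these numbers.

The gap of this pair moves by 0.9 kcal/mol, which lies within the 0.9 kcal/mol that covers eight cases of ten; the pair's order holds: the cyanomethyl member has the lower barrier in electronic energy and in free energy.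

How often such an estimate holds was counted on some computed cases of the class; for further cases it may hold less often.

On the same geometries the more reliable ωB97M-V/def2-TZVP gives electronic barriers of 30.2 kcal/mol for the cyanomethyl member and 34.8 kcal/mol for the pentafluorophenyl member.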